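`C[n:6]1[n:4][n:1][c:5](CC2OCCO2)[n:3]1`

C5-N1 and N6-N4 are the two bonds to break in `C[n:6]1[n:4][n:1][c:5](CC2OCCO2)[n:3]1>>C[N-:6][N+:3]#[C:5]CC1OCCO1.[N:4]#[N:1]`, and the drawing makes no bond between atoms left unbonded in the reactant. The step drawn here, read from left to right, is a loss of dinitrogen from a 2-substituted tetrazole to a nitrile imine.

The reactant is a neutral five-membered ring of four nitrogens and one carbon. C5-N1 is a carbon-nitrogen ring bond, N6-N4 a nitrogen-nitrogen ring bond, and the two flank N4-N1. Cutting both divides the ring into two parts: N4 and N1 on one side, N6, N3 and C5 on the other. N4 and N1 come away as dinitrogen, `[N:4]#[N:1]`, drawn with N4-N1 as a triple bond and with no link left to the rest of the structure. The other part opens into a chain, `C[N-:6][N+:3]#[C:5]CC1OCCO1`, where N6, N3 and C5 make up the nitrile imine unit. In that chain C5-N3 is drawn as a triple bond, N3 has a formal positive charge and N6 a formal negative charge, and the molecule is neutral overall. Note for later: N6 carries the methyl group and C5 carries a methylene group. That methylene leads to a second ring, with five members, three carbons and two oxygens, and it is attached at the carbon between the two oxygens.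

Energies, geometries and harmonic frequencies alike come from B3LYP-D3(BJ)/def2-SVP, gas phase; throughout this class one molecule becomes two; for both reaction energies the reactant side's energy is taken off the product side's: a difference between the separate, relaxed molecules of the two sides. In electronic energy the reaction energy is 25.2 kcal/mol, with zero-point energy 20.0 kcal/mol: this step's correction comes to -5.2 kcal/mol. Splitting one molecule into two turns some vibrations into free motion; each vibration holds zero-point energy even at absolute zero, and the product side carries less of that energy. Taking every class together, over 8,144 computed steps in which one molecule becomes two, none larger than 24 non-hydrogen atoms, the median of the corrections is -3.8 kcal/mol and four in five fall between -5.0 kcal/mol and -2.4 kcal/mol; a step of an unknown class can go by this: take 3.8 kcal/mol off its electronic reaction energy, give or take 1.4 kcal/mol. In this class by itself 274 steps are counted: a median correction of -5.2 kcal/mol, with four in five from -5.4 kcal/mol to -4.8 kcal/mol; this step lies inside that range. The class's rule gives a further step's reaction energy with zero-point energy as its electronic reaction energy less 5.2 kcal/mol, give or take 0.4 kcal/mol, as far as that range reaches from the median; the two margins come from how far the corrections scatter; the error of the level itself is in neither. Worked on this step, the rule by the count of molecules gives 21.4 kcal/mol; computed: 20.0 kcal/mol; 1.4 kcal/mol apart, inside the count's margin of 1.4 kcal/mol. The class's rule on this step: 25.2 kcal/mol less 5.2 kcal/mol gives 20.0 kcal/mol, which is the computed value to the tenth; here the class's rule comes nearer.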